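In `[H]/[N:8]=[C:7](\C)[CH2:1][CH:5](NN)[CH3:6]>>C[C:7]([NH2:8])=[CH2:1].NN[CH:5]=[CH2:6]`, the imine nitrogen N8 of the reactant bears one hydrogen, a methyl group sits on the imine carbon C7, and a hydrazinyl group sits on C5, with the methylene carbon C1 between C7 and C5. In this step, as in every member of its class, a hydrogen-nitrogen bond forms, a carbon-carbon bond breaks, a carbon-hydrogen bond breaks, two carbon-carbon single bonds become double bonds and a carbon-nitrogen double bond becomes a single bond; the members are steps that start from one molecule, all from a public data set and recomputed here. Membership goes by the changing bonds and by which of them share an atom, not by what else the molecule bears; the largest member has 9 non-hydrogen atoms. The reactant is an open chain of five carbons, and C6, the methyl carbon on C5, holds H6 among its three hydrogens. H6 leaves C6 for N8: H6-C6 breaks and N8-H6 forms. C1-C5 breaks, which parts the chain into two molecules. C7-C1 rises to a double bond, and C7-N8 drops to a single bond. C5-C6 rises to a double bond. At the saddle point the reacting atoms N8, C7, C1, C5, C6 and H6 form a ring of six atoms. One product, `[CH2:1]=[C:7](C)[NH2:8]`, is an enamine: new in it are the amino group on C7, whose nitrogen N8 now bears two hydrogens, and the methylene end at C1. The other product, `[CH2:6]=[CH:5]NN`, is a hydrazine on a vinyl group: C6 is now a methylene end, and C5 bears one hydrogen beside the hydrazinyl group. Both barriers count from the minimum at the reactant end of the path, at B3LYP-D3(BJ)/def2-SVP in the gas phase, with geometries and harmonic frequencies of that level; in this class one molecule passes through the saddle point. A barrier with zero-point energy is the electronic barrier plus the change in the energy that vibrations retain at absolute zero. The electronic barrier of this step, 44.2 kcal/mol, becomes 39.2 kcal/mol with zero-point energy: the correction amounts to -5.0 kcal/mol. Four in five of 33 counted steps of the class show a correction from -5.4 kcal/mol to -3.7 kcal/mol, median -4.7 kcal/mol; this step's correction lies inside that range. On a further step of the class take 4.7 kcal/mol off the electronic barrier and keep a margin of 1.0 kcal/mol: that held in at least four of five counted steps. Here: 44.2 kcal/mol less 4.7 kcal/mol leaves 39.5 kcal/mol, against 39.2 kcal/mol computed: 0.3 kcal/mol apart, inside the margin. With the geometries unchanged, a better level, ωB97M-V/def2-TZVP, gives this step an electronic barrier of 52.3 kcal/mol.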